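Start with the drawing: `COC(=O)C[N+:11]#[C-:4].Cl[c:8]1[n:3][n:1][c:2](Cl)[n:7][n:9]1>>COC(=O)C[N:11]=[C:4]1[C@:8]2(Cl)[N:3]=[N:1][C@@:2]1(Cl)[N:7]=[N:9]2`. Each of the ring carbons C2 and C8 carries a chlorine and has two ring nitrogens as neighbours. C4, the terminal carbon of the isocyanide, is bound to N11 alone, and a methylene links N11 to the ester group.

What must change? Two bonds form, C4-C8 and C4-C2, and the chlorines stay on C2 and C8. N1-N3 and N9-N7 rise to double bonds in the product, and C4-N11 drops from a triple to a double bond.

As drawn, from left to right, this step is a [4+1] cycloaddition of an isocyanide to a 1,2,4,5-tetrazine.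

How high should the climb be? The forecaster reasoned that four ring nitrogens and two chlorines should make C2 and C8 good acceptors for C4. It expected the ester group to damp C4 only mildly. The forecaster judged that the ring had only a weak stabilisation to sacrifice. The forecaster expected the reaction to run downhill on balance. It reasoned that two new carbon-carbon bonds should outweigh the lost ring stabilisation and the cost of a small bicycle.

What does the calculation say about the saddle point? Unless the sentence names something else, read every energy as electronic energy at ωB97M-V/def2-TZVP on geometries from B3LYP-D3(BJ)/def2-SVP in the gas phase and every barrier as measured from the separated molecules. On this footing the step has a barrier that comes to 14.2 kcal/mol in electronic energy above the separated molecules at ωB97M-V/def2-TZVP//B3LYP-D3(BJ)/def2-SVP in the gas phase. The blind forecast of 17.0 kcal/mol for the barrier in electronic energy above the separated molecules at ωB97M-V/def2-TZVP//B3LYP-D3(BJ)/def2-SVP in the gas phase lies 2.8 kcal/mol over the calculated value.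

Does the figure depend on the kind of energy? Zero-point energy comes first, with a barrier that comes to 15.2 kcal/mol in electronic energy with zero-point energy above the separated molecules at ωB97M-V/def2-TZVP//B3LYP-D3(BJ)/def2-SVP in the gas phase. Enthalpy is next, with a barrier that comes to 14.8 kcal/mol in enthalpy above the separated molecules at ωB97M-V/def2-TZVP//B3LYP-D3(BJ)/def2-SVP in the gas phase. Free energy then gives a barrier that comes to 27.0 kcal/mol in free energy (harmonic, 1 atm) above the separated molecules at ωB97M-V/def2-TZVP//B3LYP-D3(BJ)/def2-SVP in the gas phase. The barrier, counted from the separated molecules, rises by 12.8 kcal/mol when free energy (harmonic, 1 atm) takes the place of electronic energy at B3LYP-D3(BJ)/def2-SVP in the gas phase.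

What of the soft vibrations? The treatment of low modes after Grimme gives each vibration an entropy between that of a harmonic oscillator and that of a free rotor, closer to the rotor the softer the vibration, while zero-point energy and enthalpy stay harmonic. With this treatment the step shows a barrier that comes to 28.3 kcal/mol in free energy (low modes after Grimme, 1 atm) above the separated molecules at ωB97M-V/def2-TZVP//B3LYP-D3(BJ)/def2-SVP in the gas phase.

And the standard state? The harmonic treatment gives a barrier that comes to 25.2 kcal/mol in free energy (harmonic, 1 M) above the separated molecules at ωB97M-V/def2-TZVP//B3LYP-D3(BJ)/def2-SVP in the gas phase. The treatment of low modes gives a barrier that comes to 26.4 kcal/mol in free energy (low modes after Grimme, 1 M) above the separated molecules at ωB97M-V/def2-TZVP//B3LYP-D3(BJ)/def2-SVP in the gas phase.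

What happens on the same geometries at other levels? With the saddle point and the minima on both sides kept as optimised at B3LYP-D3(BJ)/def2-SVP, the barrier in electronic energy above the separated molecules in the gas phase comes to 9.1 kcal/mol at B3LYP-D3(BJ)/def2-SVP, 13.3 kcal/mol at B3LYP-D3(BJ)/def2-TZVP, 10.0 kcal/mol at M06-2X/6-31G(d), 16.2 kcal/mol at ωB97X-D/def2-TZVP and 14.2 kcal/mol at ωB97M-V/def2-TZVP. Staying with the same functional, going from B3LYP-D3(BJ)/def2-SVP to B3LYP-D3(BJ)/def2-TZVP//B3LYP-D3(BJ)/def2-SVP, in electronic energy in the gas phase, raises the barrier, counted from the separated molecules, by 4.2 kcal/mol. Next, going from B3LYP-D3(BJ)/def2-SVP to M06-2X/6-31G(d)//B3LYP-D3(BJ)/def2-SVP, in electronic energy in the gas phase, moves the barrier, counted from the separated molecules, by 0.9 kcal/mol: the two values count as about the same. Finally, going from B3LYP-D3(BJ)/def2-SVP to ωB97X-D/def2-TZVP//B3LYP-D3(BJ)/def2-SVP, in electronic energy in the gas phase, raises the barrier, counted from the separated molecules, by 7.1 kcal/mol.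

Where does the step lead? The path shows a 2.2 kcal/mol reaction energy in electronic energy between the minima at the two ends of the path at B3LYP-D3(BJ)/def2-SVP in the gas phase. It also carries a -1.0 kcal/mol reaction energy in electronic energy between the minima at the two ends of the path at ωB97M-V/def2-TZVP//B3LYP-D3(BJ)/def2-SVP in the gas phase. The whole step comes to a -8.6 kcal/mol reaction energy in electronic energy between the separate, relaxed molecules of the two sides at ωB97M-V/def2-TZVP//B3LYP-D3(BJ)/def2-SVP in the gas phase. The blind forecast of -20.0 kcal/mol for the reaction energy in electronic energy between the separate, relaxed molecules of the two sides at ωB97M-V/def2-TZVP//B3LYP-D3(BJ)/def2-SVP in the gas phase lies 11.4 kcal/mol under the calculated value.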